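Notes on this step, for later use. Bonds to keep track of in `C[C:2]#[CH:1].Clc1ccccc1[S:7][OH:5]>>C[C:2](=[CH2:1])[S@:7](c1ccccc1Cl)=[O:5]`: C1-H5 forms, C2-S7 forms, O5-H5 breaks.

Reading the left side: `[CH:1]#[C:2]C` is a terminal alkyne, with C1 carrying its hydrogen and C2 carrying the methyl group. In `[OH:5][S:7]c1ccccc1Cl`, S7 stands between O5 and the benzene ring, the ring has a chlorine on the carbon next to the one bearing S7, and O5 holds H5. On the right, `[CH2:1]=[C:2](C)[S@@:7](=[O:5])c1ccccc1Cl` has the former H5 on C1, which is now a methylene end. C2 carries the methyl group and S7, and O5 is still attached to S7. C1-C2 is drawn triple on the left and double on the right, and O5-S7 single on the left and double on the right.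

As drawn, from left to right, this step is a syn addition of a sulfenic acid to an alkyne over five centres, giving the vinyl sulfoxide.

Open questions for this one saddle point. How high is the climb? From which starting point is that height counted? How far does the number move when the same structures are taken through other methods?

Convention for what comes next: the setting, unless another is named: electronic energy, ωB97M-V/def2-TZVP//B3LYP-D3(BJ)/def2-SVP, the gas phase, with a barrier measured from the separated molecules.

The climb to the saddle point is a barrier that comes to 13.3 kcal/mol in electronic energy above the separated molecules at ωB97M-V/def2-TZVP//B3LYP-D3(BJ)/def2-SVP in the gas phase. The same saddle point can also be counted from the complex that the alkyne and the sulfenic acid form, and the calculation then has a barrier that comes to 21.5 kcal/mol in electronic energy above the complex of the two partners at ωB97M-V/def2-TZVP//B3LYP-D3(BJ)/def2-SVP in the gas phase.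

How far apart do the two zeros lie? Counted from the complex of the two partners the barrier in electronic energy at B3LYP-D3(BJ)/def2-SVP in the gas phase is 10.8 kcal/mol higher than counted from the separated molecules. One caution: in a basis of this size each partner borrows the other's basis functions once the two are close, which lowers the complex and the transition state by a few kcal/mol against the separated molecules (basis-set superposition).

That settles the matter of the zero for these notes. Now the structures stay as they are and the method of the energy evaluation changes. Side by side, one set of structures, the saddle point and the minima on both sides as optimised at B3LYP-D3(BJ)/def2-SVP, gives a barrier in electronic energy above the separated molecules in the gas phase of 6.5 kcal/mol at B3LYP-D3(BJ)/def2-SVP, 8.4 kcal/mol at B3LYP-D3(BJ)/def2-TZVP, 4.7 kcal/mol at PBE0-D3(BJ)/def2-SVP, 5.9 kcal/mol at PBE0-D3(BJ)/def2-TZVP and 13.3 kcal/mol at ωB97M-V/def2-TZVP.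

Taking the shifts one at a time, going from B3LYP-D3(BJ)/def2-SVP to B3LYP-D3(BJ)/def2-TZVP//B3LYP-D3(BJ)/def2-SVP, in electronic energy in the gas phase, raises the barrier, counted from the separated molecules, by 1.9 kcal/mol. Next, going from B3LYP-D3(BJ)/def2-SVP to PBE0-D3(BJ)/def2-SVP//B3LYP-D3(BJ)/def2-SVP, in electronic energy in the gas phase, lowers the barrier, counted from the separated molecules, by 1.8 kcal/mol. The remaining pair: going from B3LYP-D3(BJ)/def2-SVP to PBE0-D3(BJ)/def2-TZVP//B3LYP-D3(BJ)/def2-SVP, in electronic energy in the gas phase, moves the barrier, counted from the separated molecules, by 0.6 kcal/mol: the two values count as about the same.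

Where does the step lead, once the vinyl sulfoxide stands at the end of the path?

The step has a reaction energy that comes to -19.3 kcal/mol in electronic energy between the minima at the two ends of the path at ωB97M-V/def2-TZVP//B3LYP-D3(BJ)/def2-SVP in the gas phase.

The path also has a reaction energy that comes to -13.0 kcal/mol in electronic energy between the minima at the two ends of the path at B3LYP-D3(BJ)/def2-SVP in the gas phase.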